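The forecaster could see the two drawn structures, the bonds that change, the level and the medium; no energy, length or bond order of the calculation was available to it. The reactant is `C[CH:3]([C:5](=O)O)[C:8]([N:4]=[CH2:2])=[CH2:9]`. In it the saturated carbon C3 bears a methyl group and the carboxyl carbon C5, and it is joined to C8. C8 in turn carries the terminal methylene C9 and the imine nitrogen N4, whose other neighbour is the methylene C2. The product is `C[CH-:3][C:8]([N+:4]([C:5](=O)O)=[CH2:2])=[CH2:9]`. As drawn, C3-C5 breaks and C5-N4 forms, so the carboxyl group moves from C3 to N4, two atoms that are both bonded to C8. The drawn product has a formal negative charge on C3 and a formal positive charge on N4, whereas the reactant is drawn without formal charges.

The forecaster reasoned that the migrating carbon would have to bridge C3 and N4 across C8. It pictured C5 still attached to the carbon that it leaves while it reaches for the nitrogen lone pair, and it expected poor angles at every centre of the small ring so closed. The forecaster judged such a shift to be electronically poor as well. The product was expected to lie well above the reactant, because the forecaster thought that separated charges would find no stabilisation in a medium without solvent. It reasoned that conjugation of the carbanion with the neighbouring double bond would offset only a small part of this, and that the carboxyl group on nitrogen would do nothing for the positive charge. From a product of high energy the forecaster inferred that the transition state should lie close to it. The breaking bond should then be considerably stretched, and the forming bond should already be the shorter of the two. On both counts, the geometry of the shift and the charge separation, the forecaster expected a barrier above that of ordinary rearrangements.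

Geometry comes first in the calculation. At the start, the optimised structure has a C3-C5 distance of 1.53 Å at the reactant end of the path. The saddle point shows a C3-C5 distance of 2.20 Å at the transition state. The forecast of 2.10 Å for C3-C5 is 0.10 Å shorter than the calculated value and counts as a hit. The new bond appears there with a C5-N4 distance of 1.51 Å, to be set beside a C5-N4 distance of 1.41 Å at the product end of the path. For this second distance, the blind forecast of 1.90 Å for C5-N4 at the transition state is 0.39 Å longer than the calculated value.

How far have the two bonds come in electronic terms? A convention is needed here: the charges are IAO charges and the bond orders are of Wiberg's kind, in the IAO basis, at B3LYP-D3(BJ)/def2-SVP. By this measure C5-N4 has covered 80% of the way to its product bond order at the transition state, and C3-C5 has covered 69% of the way to its product bond order. The two forming and breaking bonds have made 75% of their change in bond order on average, and the path runs in one stage. As to where the saddle point stands on the path, the blind forecast that the transition state would be late holds: the transition state is late.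

The charges of the two atoms that end up formally charged can be followed from the reactant to the saddle point. C3 goes from a charge of -0.14 e on C3 at the reactant end of the path to a charge of -0.25 e on C3 at the transition state. N4 goes from a charge of -0.23 e on N4 at the reactant end of the path to a charge of -0.04 e on N4 at the transition state.

The energies remain, and they also need a convention: unless something else is named, an energy here is an electronic energy at ωB97M-V/def2-TZVP on geometries from B3LYP-D3(BJ)/def2-SVP in the gas phase, and a barrier is counted from the minimum at the reactant end of the path. Between the two ends the calculation finds a 60.0 kcal/mol reaction energy in electronic energy between the minima at the two ends of the path at ωB97M-V/def2-TZVP//B3LYP-D3(BJ)/def2-SVP in the gas phase. The climb to the saddle point comes out as a barrier of 66.1 kcal/mol in electronic energy above the minimum at the reactant end of the path at ωB97M-V/def2-TZVP//B3LYP-D3(BJ)/def2-SVP in the gas phase. Against this number, the blind forecast of 58.0 kcal/mol for the barrier in electronic energy above the minimum at the reactant end of the path at ωB97M-V/def2-TZVP//B3LYP-D3(BJ)/def2-SVP in the gas phase lies 8.1 kcal/mol under the calculated value.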